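The trifluoroacetyl member: `O=C(C(F)(F)F)[C@H:5]1[CH:6]=[CH:9][CH2:2]1>>O=C(C(F)(F)F)/[CH:5]=[CH:6]/[CH:9]=[CH2:2]`. The tert-butoxy member: `CC(C)(C)O[C@H:5]1[CH:6]=[CH:9][CH2:2]1>>CC(C)(C)O/[CH:5]=[CH:6]/[CH:9]=[CH2:2]`.

The two reactions drawn here belong to one class: read from left to right, each is an electrocyclic ring opening of a cyclobutene.

Same in both: the reactant is a cyclobutene carrying one substituent, a ring of four carbons with one double bond in it. Walking round the ring, C5 holds the substituent and one hydrogen, C6 and C9 are the doubly bonded pair with a hydrogen each, and C2 is the methylene bonded to C5. C5-C2 breaks, which opens the ring. No pair of atoms that was apart becomes bonded. C5-C6 rises to a double bond, C9-C2 rises to a double bond, and C6-C9 drops to a single bond. The one change between the drawings is the group on C5, so it sits directly on an atom of the breaking bond. In the trifluoroacetyl member, C5 is bonded to a carbonyl carbon, and that carbon also bears a trifluoromethyl group. In the tert-butoxy member, C5 is bonded to an oxygen, and that oxygen bears a tert-butyl group. Each product is an open chain of the four former ring carbons: a diene with C2 as its terminal methylene and the group on C5, drawn trans across C5-C6.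

All barriers here come from one level, B3LYP-D3(BJ)/def2-SVP, in the gas phase; at 1.0 kcal/mol or less a gap counts as too close to call; either member's barrier starts from the reactant at its lowest located minimum; one set of geometries, from B3LYP-D3(BJ)/def2-SVP, serves both kinds of energy, and the harmonic frequencies come from there too; for the free energies every molecule counts as an ideal gas at 1 atm and 298.15 K.

The trifluoroacetyl member's barrier stands at 30.2 kcal/mol and the tert-butoxy member's at 23.4 kcal/mol in electronic energy; the tert-butoxy member's is the lower by 6.8 kcal/mol.

The trifluoroacetyl member comes to a barrier of 28.4 kcal/mol in free energy, the tert-butoxy member to one of 21.6 kcal/mol: the tert-butoxy member has the lower barrier, by 6.8 kcal/mol.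

The barriers move by -1.8 kcal/mol for the trifluoroacetyl member and by -1.8 kcal/mol for the tert-butoxy member between electronic energy and free energy: taken as the tert-butoxy member's barrier less the trifluoroacetyl member's, the gap is -6.8 kcal/mol before the change and after, the same to the tenth.

For the 177 pairs counted in this class, which 120 reactions make up, the sizes of the moves have these medians: 1.7 kcal/mol for a barrier, 0.4 kcal/mol for a gap; for eight of ten gaps the move is 0.7 kcal/mol or less; the order that is called in electronic energy, in 110 pairs, stands in free energy in 100, is turned round in none and is too close to call in 10; this pair is among those counted.

With a further pair of the class in view, the estimate of the gap in free energy is the gap in electronic energy, to within 0.7 kcal/mol in eight cases of ten; a single barrier is another matter: its median move, 1.7 kcal/mol, is at least twice the gap's, 0.4 kcal/mol; how true the harmonic treatment is lies outside these numbers.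

The gap of this pair moves by 0.0 kcal/mol, which lies within the 0.7 kcal/mol that covers eight cases of ten; the tert-butoxy member has the lower barrier in electronic energy and in free energy alike: the order holds.

How often such an estimate holds was counted on some computed cases of the class; for further cases it may hold less often.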